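`FC(F)(F)O[C@H:2]1[CH2:8][C:4](c2ccccc2)=[N:5]1`

The bonds at stake are C8-C2, C8-C4, N5-C2 and C4-N5, all four of them ring bonds in the reaction `FC(F)(F)O[C@H:2]1[CH2:8][C:4](c2ccccc2)=[N:5]1>>FC(F)(F)O/[CH:2]=[N:5]/[C:4](c1ccccc1)=[CH2:8]`. C8-C2 breaks and the ring opens. C8-C4 rises to a double bond, N5-C2 rises to a double bond, and C4-N5 drops to a single bond. The open chain runs from the methylene end at C8 through C4, which carries the phenyl group, and N5 to C2.

A second reaction differs in one group. The trifluoromethoxy group on C2 gives way to a propanoyl group in `CCC(=O)[C@@H:2]1[CH2:8][C:4](c2ccccc2)=[N:5]1`, and this ring opens in the same way to `[CH2:8]=[C:4](/[N:5]=[CH:2]/C(=O)CC)c1ccccc1`. The change therefore sits directly on a reacting atom: C2 is one end of the bond that breaks and one end of the bond that rises to a double bond. In one member C2 is attached to an oxygen atom of the group, in the other to a carbonyl carbon. The phenyl group on C4 is common to both.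

How high is the barrier in each member? How far has the breaking bond come at each transition state? Where does each step end?

Unless something else is named, an energy here is an electronic energy at ωB97M-V/def2-TZVP on geometries from B3LYP-D3(BJ)/def2-SVP in the gas phase, and a barrier is counted from the reactant at its lowest located minimum. In the calculation, going from the trifluoromethoxy member to the propanoyl member raises the barrier in electronic energy above the reactant at its lowest located minimum at ωB97M-V/def2-TZVP//B3LYP-D3(BJ)/def2-SVP in the gas phase by 5.5 kcal/mol, from 30.6 kcal/mol to 36.1 kcal/mol.

The next bond to ask about is C8-C2, the one bond that breaks, with the changed group on its C2 end. Bond orders are Wiberg bond orders in the IAO basis, at B3LYP-D3(BJ)/def2-SVP. For this breaking bond, the share of its change in bond order that C8-C2 has made at the transition state of the trifluoromethoxy member, 47%, and that at the transition state of the propanoyl member, 45%, are about the same. Placed on the path of the whole step, the transition state is central in both members.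

The two open chains come next, each with its own group on C2: the reaction energy in electronic energy between the separate, relaxed molecules of the two sides at ωB97M-V/def2-TZVP//B3LYP-D3(BJ)/def2-SVP in the gas phase for the trifluoromethoxy member, -1.8 kcal/mol, is lower than that for the propanoyl member, 1.1 kcal/mol.

The method that supplied the geometries has its own pair of barriers: the barrier in electronic energy above the reactant at its lowest located minimum at B3LYP-D3(BJ)/def2-SVP in the gas phase for the trifluoromethoxy member, 27.1 kcal/mol, is lower than that for the propanoyl member, 32.1 kcal/mol.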